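Bonds to make and break, by atom label, read off this drawing: `O=[C:3]1[CH:8]=[C:5](C2OCCO2)[C@H:7]1Cl>>O=[C:3]=[CH:8]/[C:5](C1OCCO1)=[CH:7]/Cl`. The step drawn here, read from left to right, is an electrocyclic ring opening of a cyclobutenone to a vinylketene. C3-C7 is the one bond that breaks, a ring bond between the carbonyl carbon C3 and the chlorine-bearing carbon C7. No pair of atoms gains a bond that it lacked on the left. C3-C8 rises to a double bond, which gives the ketene unit, with the oxygen on C3. C5-C7 rises to a double bond as well. C8-C5 drops to a single bond, and the ring double bond of the left side is gone. The left-hand molecule is a four-membered carbon ring holding a ketone carbonyl and an alkene, with a dioxolane ring as a substituent. The right-hand molecule has a four-carbon chain instead, with the ketene at one end and a chlorine-bearing alkene carbon at the other. On the left, C7 carries a chlorine and a hydrogen and is a stereocentre, drawn with one configuration. On the right, C7 is an alkene carbon and the stereocentre is gone. C5 bears the dioxolane ring through that ring's carbon between the two oxygens. The new double bond is drawn with a defined geometry, with the chlorine on C7 trans to C8. Throughout this class one molecule becomes another; everything here is at B3LYP-D3(BJ)/def2-SVP in the gas phase, the geometries and harmonic frequencies too; each reaction energy is the difference between the reactant and the product, each at its lowest located minimum: what the product side has, less what the reactant side has. A correction of -0.8 kcal/mol leads from this step's reaction energy of -7.2 kcal/mol in electronic energy to -8.0 kcal/mol with zero-point energy. The correction is a change in zero-point energy, the energy that every vibration keeps even at absolute zero: no molecule is gained or lost here, so the correction reflects stiffer or softer vibrations, not more or fewer of them. Class aside, over 14,077 computed steps in which one molecule becomes another, none larger than 26 non-hydrogen atoms, around a median of 0.0 kcal/mol, four in five of the corrections lie from -0.9 kcal/mol to +1.8 kcal/mol; a step of an unknown class can go by its electronic reaction energy alone, give or take 1.8 kcal/mol. Among 919 counted steps of this class the median correction is -1.0 kcal/mol; -1.3 kcal/mol to -0.6 kcal/mol holds four in five; this step's own correction lies inside that range. For a further step of the class: take 1.0 kcal/mol off its electronic reaction energy to obtain the one with zero-point energy; margin 0.4 kcal/mol, that range's farthest reach from its median; a margin here is on the correction alone, not on the reaction energy's own accuracy. On this step the coarser rule adds nothing: -7.2 kcal/mol against -8.0 kcal/mol computed, 0.8 kcal/mol apart, inside the coarser rule's margin of 1.8 kcal/mol. Worked with the class's median, -7.2 kcal/mol less 1.0 kcal/mol comes to -8.2 kcal/mol, 0.2 kcal/mol from the computed -8.0 kcal/mol, inside the class's margin of 0.4 kcal/mol; of the two the class's rule lands nearer.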